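Note to self: read the groups before anything else. In `O=[C:7]=[CH:8]Cl.CC(C)C=[C:1]=[O:6]>>CC(C)/C=[C:1]1/[C@H:8](Cl)[C:7](=O)[O:6]1`, a chlorine and a hydrogen sit on C8, whose neighbour C7 carries a doubly bonded oxygen, while C1 is doubly bonded to O6 and to a neighbouring carbon that holds one hydrogen and the isopropyl group. The step drawn here, read from left to right, is a [2+2] cycloaddition of two ketenes to a 4-alkylidene beta-lactone (the diketene type). The two ketenes do different jobs as drawn. Chloroketene reacts across its carbon-carbon double bond, C8-C7, and its own oxygen stays on C7 as a carbonyl oxygen. Isopropylketene reacts across its carbon-oxygen double bond, C1-O6, and its carbon-carbon double bond stays in place. Two bonds form. C8-C1 is a new carbon-carbon bond, joining the chlorine-bearing carbon of one ketene to the carbonyl carbon of the other. C7-O6 is a new carbon-oxygen bond, joining the carbonyl carbon of chloroketene to the oxygen of isopropylketene. C8-C7 drops to a single bond, and C1-O6 drops to a single bond. New in the product is a four-membered ring of C1, C8, C7 and O6: C8 now bears the chlorine and the hydrogen and is drawn as a stereocentre, C7 is the lactone carbonyl carbon, O6 is the ring oxygen, and C1 bears an exocyclic double bond to the isopropyl-bearing carbon. The geometries come from B3LYP-D3(BJ)/def2-SVP; the barriers, electronic energies in the gas phase, count from the separated molecules. The barrier of this step: 20.8 kcal/mol at B3LYP/def2-SVP; 16.0 kcal/mol at B3LYP-D3(BJ)/def2-SVP; the move, -4.8 kcal/mol. That move has a median of -6.1 kcal/mol in its class (266 steps computed alike) and runs from -7.6 kcal/mol to -4.8 kcal/mol in eight of ten: this step lies at the upper edge of that span. A next step of this class computed alike: its barrier at B3LYP/def2-SVP plus the class's median, give or take 1.5 kcal/mol, is what to expect at B3LYP-D3(BJ)/def2-SVP: it held in eight of ten or more of these steps. For this step too the sum came within the allowance: 14.7 kcal/mol, 1.3 kcal/mol from its barrier at B3LYP-D3(BJ)/def2-SVP.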